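`O=C/[CH:4]=[CH:7]/[CH2:2][O:6][C:3](C(Cl)(Cl)Cl)=[NH:5]`

Let me read the drawing. C4 carries the aldehyde group and a double bond to C7. C2 is a methylene end, bonded to C7 and to O6. O6 links C2 to C3. C3 carries the trichloromethyl group and a double bond to N5, and N5 bears one hydrogen.

Here is the step as drawn: `O=C/[CH:4]=[CH:7]/[CH2:2][O:6][C:3](C(Cl)(Cl)Cl)=[NH:5]>>O=C[C@@H:4]([NH:5][C:3](C(Cl)(Cl)Cl)=[O:6])[CH:7]=[CH2:2]`.

I commit to the bonds. N5-C4 forms. O6-C2 breaks. C3-O6 rises to a double bond. N5-C3 drops to a single bond. C2-C7 rises to a double bond. C7-C4 drops to a single bond. The reacting atoms N5, C3, O6, C2, C7 and C4 form a ring of six atoms.

As drawn, from left to right, this step is a [3,3]-sigmatropic rearrangement of an allylic imidate to an amide (the Overman type).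

Before any number, I write down what a blind forecaster made of these structures. The forecaster reasoned that the aldehyde group on C4 would pull electron density from the alkene, and that this should push the barrier up. The forecaster expected O6-C2 to change before N5-C4. It reasoned that the leaving oxygen would gain carbonyl character and that the electron-poor alkene would resist early attack by N5. The forecaster judged that the transition state should be central, since ring closure should still be substantial. It also expected one smooth stage through one transition state, with no intermediate and no shoulder.

Now I walk the path. I fix two conventions. The setting, unless another is named: electronic energy, B3LYP-D3(BJ)/def2-SVP, the gas phase, with a barrier measured from the minimum at the reactant end of the path. Charges are IAO charges and bond orders are Wiberg bond orders in the IAO basis.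

I look at N5-C4 and O6-C2 on the climb. 24% of the way along the stretch of the path in which the bonds change, the electronic energy at B3LYP-D3(BJ)/def2-SVP in the gas phase lies 28.0 kcal/mol above the minimum at the reactant end of the path; N5-C4 measures 2.35 Å (bond order 0.12), O6-C2 measures 1.77 Å (0.62).

Where does the transition state lie? The transition state comes at 44% of the stretch of the path in which the bonds change. The blind forecast that the transition state would be central holds: at the transition state the two forming and breaking bonds stand, on average, at 46% of their change in bond order; under 40% counts as early and over 60% as late, so it is central; the per cent of the stretch measures something else, the place on the way.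

Do N5-C4 and O6-C2 change together, or one after the other? O6-C2 is half changed at 36% of the stretch of the path in which the bonds change. N5-C4 is half changed at 58% of that stretch. The blind forecast that O6-C2 would change before N5-C4 along the path holds: along the path O6-C2 changes before N5-C4.

And the number of stages? The forecast that the path would run in one stage holds: the path has a single stage.

How high is the barrier? The calculation gives a barrier that comes to 38.4 kcal/mol above the minimum at the reactant end of the path, in electronic energy at ωB97M-V/def2-TZVP//B3LYP-D3(BJ)/def2-SVP in the gas phase. Beside it stands a barrier that comes to 32.1 kcal/mol above the minimum at the reactant end of the path, in electronic energy at B3LYP-D3(BJ)/def2-SVP in the gas phase. The blind forecast of 31.0 kcal/mol for the barrier in electronic energy above the minimum at the reactant end of the path at B3LYP-D3(BJ)/def2-SVP in the gas phase came out 1.1 kcal/mol too low, which counts as a hit.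

On to the far side of the saddle point. I check N5-C4 and O6-C2 again. 77% of the way along the stretch of the path in which the bonds change, the electronic energy at B3LYP-D3(BJ)/def2-SVP in the gas phase lies 21.0 kcal/mol above the minimum at the reactant end of the path; N5-C4 measures 1.80 Å (bond order 0.71), O6-C2 measures 2.30 Å (0.08).

At 77% of that stretch the path is not yet at its end: the energy there lies 32.4 kcal/mol above the minimum at the product end of the path. The step has a -11.4 kcal/mol reaction energy between the minima at the two ends of the path, in electronic energy at B3LYP-D3(BJ)/def2-SVP in the gas phase.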